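`Clc1ccc([CH:6]=[N+:4]=[N-:5])cc1.CCOC[C:1]#[CH:8]`

When only the group on the methylene next to C1 changes, which quantity moves from member to member along with the barrier?

Start from the drawing of the ethoxy case: `Clc1ccc([CH:6]=[N+:4]=[N-:5])cc1.CCOC[C:1]#[CH:8]>>CCOC[C:1]1=[CH:8][C@H:6](c2ccc(Cl)cc2)[N:4]=[N:5]1`. The diazo carbon C6 carries one hydrogen and an aryl ring with chlorine para to C6. C6 is bonded to N4, and N4 to the terminal nitrogen N5. The alkyne has C8 at its open end, with its hydrogen, and C1 at its inner end, with the methylene. Two bonds form, C6-C8 and N5-C1, and at the transition state the reacting atoms C6, N4, N5, C1 and C8 make a ring of five atoms. In the product as drawn, C6-N4 drops to a single bond and C8-C1 drops to a double bond. C6 now carries four different neighbours: its hydrogen, the aryl ring, N4 and C8.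

All of that is common to the four members. The diazo compound `[N-:5]=[N+:4]=[CH:6]c1ccc(Cl)cc1` is the same in each, and the alkyne varies: `[CH:8]#[C:1]COCC`, `[CH:8]#[C:1]COC(=O)OC`, `[CH:8]#[C:1]Cc1ccoc1` and `[CH:8]#[C:1]Cc1ncco1`. Note to self: the labels are shared by all four, with C1 always the inner alkyne carbon and C8 always the outer one, so everything can be read atom by atom. In each alkyne the varied group sits on the methylene carbon joined to C1, and that methylene separates it from the reacting atoms. C8 carries only its hydrogen in all four, and C6 and its aryl ring are identical throughout.

The drawings split the members into two pairs. In the ethoxy and methoxycarbonyloxy members an oxygen is bonded to the methylene. That oxygen carries an ethyl group in the ethoxy member, and in the methoxycarbonyloxy member a carbonyl carbon that itself bears a methoxy group. In the 3-furyl and oxazol-2-yl members a ring carbon is bonded to the methylene, and each of those rings has five atoms. In the 3-furyl ring that carbon has two carbon neighbours, and the ring oxygen is two bonds away from it. In the oxazol-2-yl ring that carbon sits between the ring nitrogen and the ring oxygen. Ring size at the transition state and the atoms taking up the new bonds are shared by both pairs, so the grouping rests on the atom attached to the methylene. Open questions for these notes: how high is each barrier, and what changes alongside it?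

Energies next. Unless the sentence names something else, read every energy as electronic energy at ωB97M-V/def2-TZVP on geometries from B3LYP-D3(BJ)/def2-SVP in the gas phase and every barrier as measured from the separated molecules. The lowest barrier in electronic energy above the separated molecules at ωB97M-V/def2-TZVP//B3LYP-D3(BJ)/def2-SVP in the gas phase in the series is 13.5 kcal/mol, for the methoxycarbonyloxy member. For the other oxygen-linked member the calculation finds a barrier for the ethoxy member of 14.7 kcal/mol in electronic energy above the separated molecules at ωB97M-V/def2-TZVP//B3LYP-D3(BJ)/def2-SVP in the gas phase. On the ring-linked side, the barrier in electronic energy above the separated molecules at ωB97M-V/def2-TZVP//B3LYP-D3(BJ)/def2-SVP in the gas phase for the 3-furyl member, 16.2 kcal/mol, and that for the oxazol-2-yl member, 15.7 kcal/mol, are about the same. All four barriers sit within a range of 2.7 kcal/mol between the lowest and the highest value of the barrier in electronic energy above the separated molecules at ωB97M-V/def2-TZVP//B3LYP-D3(BJ)/def2-SVP in the gas phase in the series.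

Now one quantity at a time, tried against those barriers. Take the reaction energy, from the separated molecules to the closed ring as drawn. Reading down the oxygen-linked pair, the calculation has a reaction energy for the ethoxy member of -54.2 kcal/mol in electronic energy between the separate, relaxed molecules of the two sides at ωB97M-V/def2-TZVP//B3LYP-D3(BJ)/def2-SVP in the gas phase. Beside it stands a reaction energy for the methoxycarbonyloxy member of -55.9 kcal/mol in electronic energy between the separate, relaxed molecules of the two sides at ωB97M-V/def2-TZVP//B3LYP-D3(BJ)/def2-SVP in the gas phase. The ring-linked pair brings a reaction energy for the 3-furyl member of -54.7 kcal/mol in electronic energy between the separate, relaxed molecules of the two sides at ωB97M-V/def2-TZVP//B3LYP-D3(BJ)/def2-SVP in the gas phase. Its partner there has a reaction energy for the oxazol-2-yl member of -55.6 kcal/mol in electronic energy between the separate, relaxed molecules of the two sides at ωB97M-V/def2-TZVP//B3LYP-D3(BJ)/def2-SVP in the gas phase.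

Next comes the saddle point itself. Charges are IAO charges and bond orders are Wiberg bond orders in the IAO basis, at B3LYP-D3(BJ)/def2-SVP. Where on the path from the separated molecules to the ring does the saddle point lie? The transition state is early in all four members. And the two forming distances, do they shift between the members? The oxygen-linked pair stands at 2.22 Å for C6-C8 and 2.32 Å for N5-C1 at the transition state of the ethoxy member and 2.21 Å for C6-C8 and 2.33 Å for N5-C1 at the transition state of the methoxycarbonyloxy member. In the ring-linked pair the same two distances come to 2.23 Å for C6-C8 and 2.31 Å for N5-C1 at the transition state of the 3-furyl member and 2.23 Å for C6-C8 and 2.31 Å for N5-C1 at the transition state of the oxazol-2-yl member.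

The remaining quantity is the charge on the two alkyne carbons. C8 is the atom bonding to C6, and C1 is the atom bonding to N5, with the varied group one methylene away from C1. Does the charge on C8 move between the members? The oxygen-linked pair carries a charge of -0.24 e on C8 at the transition state of the ethoxy member and a charge of -0.23 e on C8 at the transition state of the methoxycarbonyloxy member. The ring-linked pair carries a charge of -0.25 e on C8 at the transition state of the 3-furyl member and a charge of -0.24 e on C8 at the transition state of the oxazol-2-yl member. And on C1, the atom nearest the varied group? Over the oxygen-linked pair the calculation has a charge of -0.07 e on C1 at the transition state of the ethoxy member and a charge of -0.07 e on C1 at the transition state of the methoxycarbonyloxy member. The ring-linked pair has a charge of -0.05 e on C1 at the transition state of the 3-furyl member and a charge of -0.06 e on C1 at the transition state of the oxazol-2-yl member.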